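The bonds to be made and broken carry their atom labels in `Cc1ccc([C:3]2=[CH:9][CH2:1][C:5](=[O:8])[CH2:2]2)cc1>>Cc1ccc([C:3]([CH:9]=[CH2:1])=[CH2:2])cc1.[C-:5]#[O+:8]`. As drawn, from left to right, this step is a cheletropic loss of carbon monoxide from a cyclic ketone to a diene. The reactant is a ketone with a five-membered ring, whose atoms in order are C5, C1, C9, C3 and C2. C5 is the carbonyl carbon, double-bonded to O8. C1 and C2 are methylene carbons, one on each side of C5. C9 bears one hydrogen and is double-bonded to C3, and C3 also carries the para-tolyl group. C1-C5 and C2-C5 break, which frees C5 and O8 as carbon monoxide, drawn with a triple bond between them, a formal minus charge on C5 and a formal plus charge on O8. No bond forms between atoms that were apart. C9-C3 drops to a single bond. C1-C9 rises to a double bond, and C3-C2 rises to a double bond. The organic product is an open chain of four carbons, C1, C9, C3 and C2, with methylene ends at C1 and C2 and the para-tolyl group on C3. The structures are the gas-phase ones throughout, and a solvent model is laid on them in single-point calculations; every barrier here is an electronic energy at B3LYP-D3(BJ)/def2-SVP; barriers are heights above the reactant at its lowest located minimum. For this step a barrier of 54.6 kcal/mol in the gas phase stands beside one of 55.9 kcal/mol in a conductor-like polarizable continuum model of toluene: the change of medium shifts the barrier by +1.3 kcal/mol. In the class as counted, 453 steps, a median shift of +1.1 kcal/mol is found, and a span of +0.6 kcal/mol to +1.4 kcal/mol for eight of ten; this step, itself counted, lies within that span. Turning to a further step of this class, add 1.1 kcal/mol to the value in the gas phase, and the result estimates that step's barrier in the conductor-like model of toluene, plus or minus 0.5 kcal/mol, the span's greatest distance from the median; the margin takes up the spread of the shift: how near a continuum model comes to a real solvent is another matter. With this step's own numbers the rule reads 54.6 kcal/mol plus 1.1 kcal/mol, or 55.7 kcal/mol; the calculation in the conductor-like model of toluene gives 55.9 kcal/mol; the gap, 0.2 kcal/mol, lies inside the margin; without the 1.1 kcal/mol of the rule the gap is 1.3 kcal/mol.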